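In `c1cc(C[C:5](=[O+:8][O-:3])[CH2:1]c2ccoc2)co1>>c1cc(C/[C:5]([O:8][OH:3])=[CH:1]/c2ccoc2)co1`, the bonds to be made and broken are two: H1-O3 forms and H1-C1 breaks. The step drawn here, read from left to right, is a 1,4-shift of a hydrogen from the syn alkyl group of a carbonyl oxide to its end oxygen. The reactant `[O-:3][O+:8]=[C:5](Cc1ccoc1)[CH2:1]c1ccoc1` is a carbonyl oxide whose central carbon, C5, is doubly bonded to O8. O8 carries a formal positive charge and is singly bonded to the end oxygen O3, which carries a formal negative charge. C5 also bears two methylene groups, each capped by a furan ring of five atoms, one of them oxygen. Each ring is joined to its methylene carbon through the ring carbon one atom removed from the ring oxygen. One of the two methylene carbons is C1, and H1 is one of its two hydrogens. The atoms C1, C5, O8 and O3 form a chain of four, and H1 passes from one end of this chain to the other. In the same step, C1-C5 rises to a double bond and C5-O8 drops to a single bond. The product `[OH:3][O:8]/[C:5](=[CH:1]\c1ccoc1)Cc1ccoc1` is a vinyl hydroperoxide and carries no formal charge. In it, O3 bears the former H1, and C1 bears one hydrogen and its furan ring. As drawn, that ring stands on the same side of the C1-C5 double bond as O8, opposite the methylene group on C5. On geometries from B3LYP-D3(BJ)/def2-SVP throughout: electronic energies in the gas phase, with barriers from the reactant at its lowest located minimum. 17.1 kcal/mol at B3LYP/def2-SVP, 19.6 kcal/mol at B3LYP-D3(BJ)/def2-SVP: this step's barrier moves by +2.5 kcal/mol between the two. Computed alike, 63 steps of its class show a median move of +0.2 kcal/mol; the middle eight tenths reach from -0.4 kcal/mol to +1.9 kcal/mol: this step lies over the upper end of that span. Little comes from the class's median move, +0.2 kcal/mol, so look to the allowance; the B3LYP-D3(BJ)/def2-SVP barrier of a next step computed alike is estimated from its B3LYP/def2-SVP barrier by adding the class's median, and 1.7 kcal/mol is the allowance: for eight of ten or more of the counted steps the allowance was enough. Before anything is added, this step's two barriers stand 2.5 kcal/mol apart; with the median added the sum reads 17.3 kcal/mol and misses by 2.3 kcal/mol: outside the allowance. The 63 steps counted include this step.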